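The forecaster had the two drawn structures, the list of bonds that change, and the method to be used; it had no geometry, no energy and no charge from the calculation. The starting material is `[H]/N=[N:3]/[N:9]=[C:6](/N)[CH:5](C)C` and the product is `C[CH:5](C)[N:3]([NH-])[N+:9]#[C:6]N`. On the page, the isopropyl carbon C5 sits on C6, the carbon that also carries the amino group. C6 is joined to N9, and N9 to N3. In the product C5 has moved across to N3. C5-C6 breaks and C5-N3 forms. The four atoms C5, C6, N9 and N3 make up the ring of the transition state. The product is drawn with a positive formal charge on N9 and a negative one on the terminal nitrogen attached to N3, while the starting material is drawn neutral.

From this the forecaster reasoned that separating charge with no medium around the molecule should make the step cost a good deal of energy. It thought that the transition state would already have to pay part of that price. The forecaster pictured C5 bridging two atoms that stand two bonds apart, so that both partial bonds should be long. It argued that such an alkyl shift would be disfavoured by its orbital topology. The methyl groups on C5 and the amino group on C6 were expected to help only slightly. On those grounds it guessed a very high barrier. The forecaster concluded that a product lying well above the starting material should give a late transition state. It expected C5-C6 to be substantially broken there, and it expected C5-N3 to be the shorter of the two contacts.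

Now the geometry from the calculation. The bond to be broken starts as C5-C6 measuring 1.52 Å at the reactant end of the path, and the new bond ends as C5-N3 measuring 1.54 Å at the product end of the path. At the saddle point the calculation gives 2.17 Å for C5-N3 and 2.35 Å for C5-C6 at the transition state.

How far has each bond come by then? A word on definitions: charges are IAO charges and bond orders are Wiberg bond orders in the IAO basis, at B3LYP-D3(BJ)/def2-SVP. The calculation finds C5-C6 with a bond order of 0.36 at the transition state and C5-N3 with a bond order of 0.34. In terms of progress, C5-C6 has made 64% of its change in bond order, while C5-N3 has made 37% of its change in bond order. As for the sequence, along the path C5-N3 lags behind C5-C6, and along the path the bonds change in one stage. For the pair of bonds, on average the two forming and breaking bonds stand at 51% of their change in bond order at the transition state.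

The charges tell where the electrons sit while C5 is in transit. For C6 the calculation gives 0.29 e on C6 at the reactant end of the path and 0.01 e on C6 at the transition state. For the migrating carbon it gives -0.13 e on C5 at the reactant end of the path and -0.02 e on C5 at the transition state.

That leaves the cost. On the convention, what follows is electronic energy at ωB97M-V/def2-TZVP on geometries from B3LYP-D3(BJ)/def2-SVP in the gas phase wherever nothing else is named, with each barrier counted from the minimum at the reactant end of the path. The calculation gives a reaction energy of 51.9 kcal/mol in electronic energy between the minima at the two ends of the path at ωB97M-V/def2-TZVP//B3LYP-D3(BJ)/def2-SVP in the gas phase. For the climb to the four-membered ring it gives a barrier of 85.9 kcal/mol in electronic energy above the minimum at the reactant end of the path at ωB97M-V/def2-TZVP//B3LYP-D3(BJ)/def2-SVP in the gas phase.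

The verdicts follow item by item. On the new bond, the blind forecast of 2.02 Å for C5-N3 at the transition state came out 0.15 Å too short, which counts as a hit. On the breaking bond, the forecast of 2.20 Å for C5-C6 came out 0.15 Å too short, which counts as a hit. On the place of the saddle point along the path, the blind forecast that the transition state would be late does not hold: the transition state is central. On the energy, the blind forecast of 48.0 kcal/mol for the barrier in electronic energy above the minimum at the reactant end of the path at ωB97M-V/def2-TZVP//B3LYP-D3(BJ)/def2-SVP in the gas phase came out 37.9 kcal/mol too low.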